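Student: How high is the barrier for this step, and how long is the forming bond at its transition state: `C(CCC[C@@H]1[CH:8][c:1]2c(C(S1)=O)cccc2)CC.c1c(S(=O)(=O)[CH:2]=[CH2:9])cccc1>>[CH2:9]([C@H:8]1[c:1]2c(C(S[C@@H]1CCCCCC)=O)cccc2)[CH:2]S(=O)(c1ccccc1)=O`?

Tutor: At first sight the forecaster judged C8 to be a stabilised benzylic radical, delocalised into the fused ring. The step is an addition of a carbon radical to an alkene with an acceptor group. Read off the drawing, C8-C9 forms, C9-C2 drops to a single bond, and the product carries its radical centre on C2, next to the sulfonyl group.

Now let us follow the forecaster's estimate patiently. The forecaster reasoned that addition would sacrifice much of the benzylic stabilisation. It expected only modest stabilisation of the new radical from the sulfonyl group. The forecaster concluded that the step should be only moderately exothermic. The forecaster thought that attack at the terminal carbon would be favourable and that polar donation from the radical into the alkene would help somewhat. It reasoned that the ring carbon bearing the hexyl chain would add a small cost.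

The forecaster pictured the two partners held together in the gas phase by stacking and dipolar contacts. Part of that binding should be lost at the transition state, which should raise the apparent barrier. The forecaster reasoned that such a stabilised radical should face a real barrier on an activated alkene.

For the geometry, the forecaster expected a transition state somewhat later than for reactive alkyl radicals, because the radical would be stabilised and the reaction only mildly exothermic. It judged that this position should show in the length of C8-C9.

To the energies now: gas-phase electronic energy is meant, counted from the complex of the two partners. The source of both geometries and energies is OrbMol v2 (a neural network potential).

The addition comes out with a 12.0 kcal/mol barrier. The blind forecast of 12.0 kcal/mol for the barrier was right to the printed digit. For the energy of the whole step, the computation yields a reaction energy that comes to -12.3 kcal/mol from one end of the path to the other. The start is one located arrangement of the partners, in one conformer, which need not be the lowest.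

Now look at the bonds beside the new one, C9-C2 and C1-C8. The optimised structures have C9-C2 at 1.32 Å at the reactant end and C1-C8 at 1.40 Å at the reactant end of the path. Next comes C9-C2 at 1.36 Å at the saddle point, with C1-C8 at 1.44 Å at the saddle point. The other side has C9-C2 measuring 1.48 Å in the path's last minimum, C1-C8 at 1.51 Å at the product end of the path and C8-C9 at 1.55 Å in the path's last minimum.

The saddle point itself shows C8-C9 at 2.15 Å at the transition state. The forecast of 2.25 Å for C8-C9 was 0.10 Å too long. The potential imitates ωB97M-V/def2-TZVPD.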